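I look at `C[C@@H]1[C@H](O)[CH2:4][O:8]1` and start where the forecaster started. The forecaster thought of a one-centre loss of dihydrogen. Both hydrogens sit on C4, the ring methylene carbon next to the ring oxygen O8. The drawn products are `C[C@@H]1[C@H](O)[C-:4]=[O+:8]1` and `[H][H]`. I read off the bonds. C4-H4a breaks. C4-H4b breaks. H4a-H4b forms. C4 keeps two neighbours in the ring. The three reacting atoms make a ring of three at the transition state.

Now the forecaster's chain of thought. The forecaster read the charged drawing of the product as a carbene at C4 supported by a lone pair on O8. It reasoned that this support would be the only thing softening the step. The forecaster expected the product to lie very high above the reactant, and it reasoned that the barrier would have to sit above that. That is how it came to its guess for the barrier.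

Next the geometry. The forecaster pictured a tight triangle of C4, H4a and H4b. It expected H4b to slide off the carbon and begin bonding to H4a, while it thought H4a would stay fairly close to C4. It therefore expected C4-H4b to be strongly stretched. It expected H4a-H4b to be almost a finished dihydrogen bond. The forecaster reasoned that a product so high in energy should pull the transition state toward itself. It would then be late, with the carbon close to divalent.

I commit to that picture and go to the calculation. Geometry comes up front. At the start the calculation gives a C4-H4a distance of 1.11 Å at the reactant end of the path and a C4-H4b distance of 1.10 Å. The saddle point shows lengths of 0.98 Å for H4a-H4b and 1.94 Å for C4-H4a and 1.28 Å for C4-H4b at the transition state. For the pair of bonds from carbon, C4-H4a at the transition state, 1.94 Å, is longer than C4-H4b, 1.28 Å. The guess that H4a would stay fairly close to C4 while H4b slid off does not hold: the roles are reversed. Free dihydrogen at the far end has an H4a-H4b distance of 0.76 Å at the product end of the path.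

How far have the bonds changed? A word on the measure: the bond orders are of Wiberg's kind, in the IAO basis and the charges are IAO charges, at B3LYP-D3(BJ)/def2-SVP. In that measure, C4-H4a stands at 55% of its change in bond order at the transition state, and C4-H4b stands at 42% of its change in bond order. For the new bond, H4a-H4b stands at 40% of its change in bond order. As a mean, the three forming and breaking bonds have made 46% of their change in bond order on average. The calculation also gives a synchronicity of 0.90 at the transition state, and the path has a single stage.

What about the charges on the two hydrogens? The calculation puts H4a with a charge of -0.14 e at the transition state and H4b with a charge of 0.14 e.

Now I need the energies. The convention: barriers are counted from the minimum at the reactant end of the path; unless something else is named they are given in electronic energy, in the gas phase, at M06-2X/def2-TZVP//B3LYP-D3(BJ)/def2-SVP. For the end point, the calculation gives a reaction energy of 76.0 kcal/mol in electronic energy between the minima at the two ends of the path at M06-2X/def2-TZVP//B3LYP-D3(BJ)/def2-SVP in the gas phase. For the climb, it gives a barrier of 93.1 kcal/mol in electronic energy above the minimum at the reactant end of the path at M06-2X/def2-TZVP//B3LYP-D3(BJ)/def2-SVP in the gas phase.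

I go through the guesses one at a time. On the energy, the blind forecast of 90.0 kcal/mol for the barrier in electronic energy above the minimum at the reactant end of the path at M06-2X/def2-TZVP//B3LYP-D3(BJ)/def2-SVP in the gas phase came out 3.1 kcal/mol too low. On the new bond, the blind forecast of 1.02 Å for H4a-H4b at the transition state came out 0.04 Å too long, which counts as a hit. On the stretched bond from carbon, the forecast of 1.55 Å for C4-H4b came out 0.27 Å too long. On the place of the saddle point along the path, the blind forecast that the transition state would be late does not hold: this is a central transition state.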